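What is the barrier of the step `C1Cc2cccnc2CC[C@@H]1[N:9](C)CCCc1ccccc1.[CH3:2][Br:1]>>[C@H]1([N+:9](CCCc2ccccc2)([CH3:2])C)CCc2c(CC1)cccn2.[Br-:1]`, and how long are the two changing bonds, N9-C2 and C2-Br1, at the transition state?

The forecaster reasoned that two neutral molecules would give an ion pair here with nothing around them to stabilise the growing charges. The change drawn is an SN2 attack on an alkyl halide by a tertiary amine. N9 bears a methyl group, a three-carbon chain ending in a phenyl ring, and a ring carbon. C2 is the methyl carbon of the bromomethane, and it carries Br1. The bond N9-C2 forms and C2-Br1 breaks. In the product N9 carries four carbon groups and a formal positive charge, and Br1 stands apart as bromide.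

The lone pair on N9 should attack C2 from the back. Three alkyl groups on N9 should push electron density onto it and make it a fairly strong nucleophile. Bromide was thought to be a decent leaving group. The forecaster judged that both factors would lower the electronic barrier. It reasoned that bringing the two molecules together would add a free-energy cost to that electronic barrier. The forecaster pictured bromide pulled well away from C2 before the new bond could pay for the charge separation. The C2-Br1 bond should then be stretched well beyond its normal length, and N9-C2 should be fairly formed.

The structures and energies stem from a neural network potential, OrbMol v2. Gas-phase free energy (low modes treated after Grimme, 1 atm and 298 K) is meant, counted from the separated molecules, if nothing else is said. The calculation arrives at a 33.9 kcal/mol barrier. The blind forecast of 28.0 kcal/mol for the barrier came out 5.9 kcal/mol too low. The path was traced from a single initial conformer.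

What does the saddle point look like? Its three reacting atoms have an angle N9-C2-Br1 of 179° in the transition state. GFN2-xTB yielded the Wiberg bond orders and the charges. The saddle point shows a bond order of 0.38 for N9-C2 in the transition structure beside a bond order of 0.56 for C2-Br1.

The breaking bond comes next, with C2-Br1 measuring 1.94 Å at the start of the path and a C2-Br1 distance of 2.46 Å at the saddle. The guess of 2.48 Å for C2-Br1 turned out 0.02 Å too long. The forming bond shows N9-C2 measuring 1.50 Å in the path's last minimum and an N9-C2 distance of 1.96 Å at the saddle. The guess of 2.05 Å for N9-C2 ended up 0.09 Å too long. The potential aims to copy ωB97M-V with def2-TZVPD.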